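`O=CC/[C:5]([CH2:6]C=O)=[O+:1]/[O-:7]`

H6-O7 has to form and H6-C6 has to break in `O=CC/[C:5]([CH2:6]C=O)=[O+:1]/[O-:7]>>O=CC/[C:5](=[CH:6]/C=O)[O:1][OH:7]`. The step drawn here, read from left to right, is a 1,4-shift of a hydrogen from the syn alkyl group of a carbonyl oxide to its end oxygen. The reactant is a carbonyl oxide: C5 is double-bonded to O1, which carries a formal positive charge, and O1 is singly bonded to O7, which carries a formal negative charge. C5 also bears two chains, each a methylene group capped by a formyl group. C6 is the methylene carbon of one chain, and H6 is one of its two hydrogens. The product is an uncharged alkene with a hydroperoxy group on C5. H6 passes from C6 to O7, which becomes a hydroxyl oxygen bonded to O1. C6-C5 rises to a double bond, and C5-O1 drops to a single bond. In the product, C6 carries one hydrogen and the formyl group, and C5 carries O1 and the other chain. By reaction energy is meant the difference between the reactant and the product, each at its lowest located minimum; electronic energies in the gas phase are used throughout; the two levels differ in how the energy is computed, not in the structures: the geometries are those of B3LYP-D3(BJ)/def2-SVP. At M06-2X/def2-TZVP this step's reaction energy is -26.6 kcal/mol; at ωB97M-V/def2-TZVP it is -24.6 kcal/mol: a shift of +2.0 kcal/mol. Among the 62 steps counted for this class, the shift has a median of +1.7 kcal/mol, eight of ten from +1.3 kcal/mol to +2.2 kcal/mol; this step, one of those counted, lies inside that span. As to a further step of the class, the reaction energy at ωB97M-V/def2-TZVP is estimated as the one at M06-2X/def2-TZVP plus 1.7 kcal/mol, allowing 0.5 kcal/mol (how far that span reaches from its median); the margin tells how well the one level can stand in for the other in this class, not how accurate either is. This step by the rule: -26.6 kcal/mol plus 1.7 kcal/mol comes to -24.9 kcal/mol; at ωB97M-V/def2-TZVP the calculation gives -24.6 kcal/mol, a gap of 0.3 kcal/mol, inside the margin.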